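Notes to self, starting at the reactant end of the path, with both partners still as drawn: `O=C1CC[N+:7](=[CH2:9])[N-:2]1.NC(=O)[CH:1]=[CH2:6]>>NC(=O)[C@@H:1]1[N:2]2C(=O)CC[N:7]2[CH2:9][CH2:6]1`.

The step drawn here, read from left to right, is a 1,3-dipolar cycloaddition of an azomethine imine to an alkene.

Go through the left side atom by atom. The first partner, `O=C1CC[N+:7](=[CH2:9])[N-:2]1`, is a five-membered ring: a carbonyl carbon, two methylene carbons, then N7 and N2, with N2 closing back onto the carbonyl carbon. N7 carries the formal plus charge and is double-bonded to C9, a methylene carbon outside the ring. N2 carries the formal minus charge and is bonded to N7. So the three-atom unit to keep in mind is C9, N7, N2. The second partner, `NC(=O)[CH:1]=[CH2:6]`, has just one carbon-carbon double bond: C1 bears the carbamoyl group, and C6 is the terminal carbon.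

Now the right side. Two bonds form: C9-C6 and N2-C1. C9-N7 drops to a single bond, and so does C6-C1. The new ring runs C1, N2, N7, C9, C6, and the carbamoyl group stays on C1. The product as drawn holds two five-membered rings that share one nitrogen-nitrogen bond, and the formal charges on N7 and N2 are gone.

Conventions for these notes: unless the sentence names something else, read every energy as electronic energy at B3LYP-D3(BJ)/def2-SVP in the gas phase and every barrier as measured from the complex of the two partners. Also, by bond order is meant the Wiberg bond order in the IAO basis.

What do the two atom pairs, C9 with C6 and N2 with C1, look like partway up the climb? At 26% of the stretch of the path in which the bonds change, the electronic energy at B3LYP-D3(BJ)/def2-SVP in the gas phase is 6.9 kcal/mol above the complex of the two partners, with C9-C6 at 2.39 Å (bond order 0.20), N2-C1 at 2.45 Å (0.12).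

Where does the transition state lie? 42% of the stretch of the path in which the bonds change lies before the transition state.

How high is that transition state? The computed climb comes out as a 9.0 kcal/mol barrier in electronic energy above the complex of the two partners at B3LYP-D3(BJ)/def2-SVP in the gas phase. Right beside it goes a 12.8 kcal/mol barrier in electronic energy above the complex of the two partners at ωB97M-V/def2-TZVP//B3LYP-D3(BJ)/def2-SVP in the gas phase.

In the calculation the transition state is exo, with carbamoyl as the reference group on the alkene, and s-cis at the carbonyl group on C1.

How far have the forming bonds come at the transition state? At the transition state the two forming bonds stand, on average, at 33% of their change in bond order; under 40% counts as early and over 60% as late, so it is early; the per cent of the stretch measures something else, the place on the way.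

The path has a single stage.

What stands at C9-C6 and N2-C1 on the other side of the transition state? At 75% of the stretch of the path in which the bonds change, the electronic energy at B3LYP-D3(BJ)/def2-SVP in the gas phase is 6.5 kcal/mol below the complex of the two partners, with C9-C6 at 1.61 Å (bond order 0.91), N2-C1 at 1.99 Å (0.60).

At 75% of that stretch the path is not yet at its end: the energy there lies 24.7 kcal/mol above the minimum at the product end of the path.

The calculation gives a reaction energy of -31.2 kcal/mol in electronic energy between the minima at the two ends of the path at B3LYP-D3(BJ)/def2-SVP in the gas phase.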